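What the forecaster could see was the reactant `C=[C:5]([OH:6])[N:4](N)[C:8](=O)O`, the two products `O=[C:8](O)[OH:6]` and `C=[C:5]=[N:4]N`, the bonds that change, and the level and medium at which an answer was wanted. What it could not see was any energy, any length or any bond order of the calculation. The drawn structures already fix the outline. O6 is the hydroxyl oxygen on C5, and C5 is bonded to N4, which in turn holds the carboxyl carbon C8. Between reactant and products C8-O6 forms, N4-C8 breaks and C5-O6 breaks. C5, O6, C8 and N4 are therefore the four atoms of the ring at the transition state.

The forecaster reasoned that an oxygen shift within a ring of four atoms should be costly. It reasoned that O6 would have to approach C8 at a very acute angle while still held by C5, and that no cyclic array of six electrons would be there to soften the cost. The forecaster held that the electrophilic character of C8 would help the attack of O6, and that the amino group on N4 should support the developing cumulene. The forecaster concluded that the barrier would be high all the same. For the geometry, it expected the new bond from O6 to C8 to be still rather long. It expected the bond from N4 to C8 to be stretched as well, with the two at a like degree of completion. The forecaster judged that bond making and bond breaking would be balanced at the saddle point, and it guessed a central transition state on those grounds.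

The geometry comes before the energies. At the saddle point the calculation gives lengths of 1.74 Å for C8-O6 and 1.54 Å for N4-C8 and 1.94 Å for C5-O6 at the transition state. A word on conventions is needed for what these distances mean electronically: bond orders are Wiberg bond orders in the IAO basis and charges are IAO charges, at B3LYP-D3(BJ)/def2-SVP on the data set's geometries. The calculation assigns to the ring a C8-O6 bond order of 0.49 at the transition state, an N4-C8 bond order of 0.74 and a C5-O6 bond order of 0.38. For the fourth side of the ring the calculation gives an N4-C5 bond order of 1.55. As shares of each bond's change: C8-O6 stands at 44% of its change in bond order, N4-C8 stands at 35% of its change in bond order, and C5-O6 stands at 64% of its change in bond order. Among the two breaking bonds, at the transition state, C5-O6 is further along than N4-C8. For the ring as a whole, the three forming and breaking bonds have made 48% of their change in bond order on average at the transition state.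

The energies need their own conventions: the level is B3LYP-D3/TZVP in the gas phase and the energies are given in electronic energy, unless something else is named; a barrier is counted from the reactant as the data set optimised it on its own. The energies are the RGD1 data set's own, at B3LYP-D3/TZVP; the set assigned the saddle point to this reaction with a trained classifier and reports no path followed from it at a DFT level; bond orders and charges are ours, at B3LYP-D3(BJ)/def2-SVP on the data set's geometries. The last clause on the saddle point marks what is and is not shown for this case. For the forward step the calculation gives a barrier of 76.2 kcal/mol in electronic energy at B3LYP-D3/TZVP in the gas phase (above the reactant as the data set optimised it on its own). Between the two sides it gives a reaction energy of 34.0 kcal/mol in electronic energy at B3LYP-D3/TZVP in the gas phase (between the molecules of the two sides, each as the data set optimised it on its own). For the back reaction, carbonic acid adding to the cumulene, it gives a reverse barrier of 42.3 kcal/mol in electronic energy at B3LYP-D3/TZVP in the gas phase (above the separate products, each as the data set optimised it on its own).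

The verdicts can now be taken item by item. On the height of the step, the blind forecast of 48.0 kcal/mol for the barrier in electronic energy at B3LYP-D3/TZVP in the gas phase (above the reactant as the data set optimised it on its own) came out 28.2 kcal/mol too low. On the forming bond, the blind forecast of 1.85 Å for C8-O6 at the transition state came out 0.11 Å too long, which counts as a hit. On the bond from nitrogen to the carboxyl carbon, the forecast of 1.75 Å for N4-C8 came out 0.21 Å too long. On the look of the saddle point, the blind forecast that the transition state would be central holds: the saddle point is central.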